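The opening thought on seeing the structures is of a bicyclic lactone that gives up carbon dioxide and leaves six carbons behind as a benzene ring: `CS[C:6]1=[C:10](C)[C@@H:8]2[O:7][C:9](=O)[C@@:3]1(F)[CH:1]=[CH:11]2>>O=[C:9]=[O:7].CS[c:6]1[c:3](F)[cH:1][cH:11][cH:8][c:10]1C`. As drawn, from left to right, this step is a retro-Diels-Alder loss of carbon dioxide from the bicyclic adduct of a 2-pyrone and an alkyne.

Two bonds break, C3-C9 and C8-O7. In the reactant C3 carries the fluorine and is joined to the carbonyl carbon C9, while C8 carries the ring oxygen O7 and a hydrogen. C6 bears the thiomethyl group and C10 the methyl group. These two carbons are joined by a double bond, as are C1 and C11.

The forecaster reasoned that the new benzene ring and the release of a very stable small molecule should make the step strongly exothermic. The forecaster concluded that the saddle point should resemble the reactant more than the products. It expected both breaking bonds to be only moderately stretched. The two bonds were not expected to behave alike. The forecaster judged C3-C9 to be long and weak in the reactant. It reasoned that the diene carbons and the fluorine would ease the charge developing on C3 as this bond stretched. The forecaster thought that C8-O7 would be a shorter and stronger bond. It expected C3-C9 to run ahead and to be stretched appreciably more than C8-O7 at the saddle point. The forecaster inferred its barrier from the moderate heating that such extrusions of carbon dioxide were thought to need. It assumed that the thiomethyl and methyl groups would act as donors and that the fluorine would slightly weaken C3-C9. It reasoned that these effects should bring the estimate down a little.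

In the optimised structures, the path opens with a C3-C9 distance of 1.56 Å at the reactant end of the path and a C8-O7 distance of 1.47 Å. Next comes a C3-C9 distance of 1.75 Å at the transition state. The forecast of 2.25 Å for C3-C9 was 0.50 Å too long. For the carbon-oxygen bond, the calculation has a C8-O7 distance of 1.92 Å. The forecast of 2.02 Å for C8-O7 was 0.10 Å too long, which counts as a hit.

The bond orders are of Wiberg's kind, in the IAO basis and the charges are IAO charges, at B3LYP-D3(BJ)/def2-SVP. How far have the two breaking bonds come? The computed structure has a bond order of 0.63 for C3-C9 at the transition state and a bond order of 0.45 for C8-O7. The departing fragment carries a bond order of 1.39 for O7-C9. In the six-carbon ring stand a bond order of 1.72 for C1-C11 and a bond order of 1.58 for C6-C10. C3-C9 has covered 27% of the way to its product bond order, and C8-O7 has covered 50% of the way to its product bond order. On average the two breaking bonds stand at 38% of their change in bond order. The blind forecast that the transition state would be early holds: the transition state is early. The path runs in one stage, and along the path C8-O7 changes before C3-C9. The forecast that C3-C9 would run ahead and be stretched more than C8-O7 does not hold.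

What remains is the energy. Unless something else is named, an energy here is an electronic energy at PBE0-D3(BJ)/def2-TZVP on geometries from B3LYP-D3(BJ)/def2-SVP in the gas phase, and a barrier is counted from the minimum at the reactant end of the path. Across the whole step the calculation has a -47.6 kcal/mol reaction energy in electronic energy between the minima at the two ends of the path at PBE0-D3(BJ)/def2-TZVP//B3LYP-D3(BJ)/def2-SVP in the gas phase. For the climb, it arrives at a barrier in electronic energy above the minimum at the reactant end of the path at PBE0-D3(BJ)/def2-TZVP//B3LYP-D3(BJ)/def2-SVP in the gas phase that comes to 16.4 kcal/mol. The blind forecast of 27.0 kcal/mol for the barrier in electronic energy above the minimum at the reactant end of the path at PBE0-D3(BJ)/def2-TZVP//B3LYP-D3(BJ)/def2-SVP in the gas phase was 10.6 kcal/mol too high.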